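`O=[C:1](O)[CH2:7][C:3](CO)=[O:2]`

Which bonds are to be made and which broken among C1, O2, C3 and C7 in `O=[C:1](O)[CH2:7][C:3](CO)=[O:2]>>O=[C:1](O)[O:2][C:3](CO)=[CH2:7]`? In this step a carbon-oxygen bond forms, a carbon-carbon bond breaks, a carbon-carbon single bond becomes a double bond and a carbon-oxygen double bond becomes a single bond; the steps of its class, steps that start from one molecule, taken from two public data sets and computed anew, all share this pattern of bonds between the same elements. Of a structure only the changing bonds, and which of them have an atom in common, decide on membership; 10 non-hydrogen atoms is the largest member's size.

What is the reactant? It is one open chain of four carbons, with a carboxylic acid at one end and a hydroxymethyl group at the other. C1 is the acid carbon, and it bears a doubly bonded oxygen and a hydroxyl group. C3 is a ketone carbon, doubly bonded to O2 and bearing the hydroxymethyl group. Between them stands C7, a methylene carbon joined to both.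

What happens at these atoms? C1-O2 forms, linking the ketone oxygen to the acid carbon, and C7-C1 breaks, parting the acid carbon from the methylene carbon. C7-C3 rises to a double bond, and C3-O2 drops to a single bond. At the saddle point the reacting atoms C1, O2, C3 and C7 form a ring of four atoms.

And the product? It is an isomer of the reactant, an enol ester of carbonic acid. C1 now bears three oxygens, and one of them, O2, links it to C3. C3 bears the hydroxymethyl group and a double bond to C7, now a terminal methylene.

In this class one molecule passes through the saddle point; level, geometries and harmonic frequencies: B3LYP-D3(BJ)/def2-SVP, gas phase; both barriers count from the minimum at the reactant end of the path. A barrier with zero-point energy is the electronic barrier plus the change in the energy that vibrations retain at absolute zero. This step has an electronic barrier of 64.7 kcal/mol; with zero-point energy it stands at 62.2 kcal/mol: a correction of -2.5 kcal/mol. -2.4 kcal/mol is the median correction over 244 of the class's steps, and -3.3 kcal/mol to -1.3 kcal/mol holds four in five of them; the step told here lies inside that range. With 2.4 kcal/mol taken off, the electronic barrier met the barrier with zero-point energy within 1.1 kcal/mol in at least four of five counted steps; the same serves for a further step of the class. What the median correction gives here, 62.3 kcal/mol, misses the computed 62.2 kcal/mol by 0.1 kcal/mol: inside the margin.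

How often such an estimate holds was counted on some computed cases of the class; for further cases it may hold less often.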